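Let us put the step on the board: `C[C:6](=O)/[C:1](C)=[CH:2]/CN>>C[C:1]#[C:2]CN.C[CH:6]=O`. The forecaster thought of it as one molecule that would split into an alkyne and an aldehyde.

Let us read the drawing slowly. C6 is the carbonyl carbon and is joined to C1. C1 and C2 are the two alkene carbons, and H2 is bonded to C2. The C6-C1 bond breaks, the C2-H2 bond breaks, and the new C6-H2 bond forms, all in the same step. The C1-C2 double bond of the ketone becomes the triple bond of the alkyne. The reacting atoms C6, C1, C2 and H2 form a ring of four atoms at the transition state.

The forecaster thought this hydrogen shift would be awkward. It reasoned that a nearly square arrangement would give poor orbital overlap. It argued that C6 would be reluctant to take up the hydrogen with its bond to C1 only partly gone. The forecaster judged that the alkyne and the aldehyde would lie above the conjugated ketone and that the step would be endothermic. The forecaster reasoned that each of these costs should go into the barrier. The forecaster concluded that a step of this sort should reach a late transition state. It pictured C2-H2 as stretched a good way and C6-H2 as already fairly short.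

Now we leave the drawing and follow the hydrogen across with the calculation. H2 begins on C2, with a C2-H2 distance of 1.10 Å at the reactant end of the path. The optimised structure then has a C2-H2 distance of 1.71 Å at the transition state. The forecast of 1.45 Å for C2-H2 was 0.26 Å too short. At the receiving carbon we find a C6-H2 distance of 1.26 Å. The forecast of 1.35 Å for C6-H2 was 0.09 Å too long, which counts as a hit. This new bond then settles at a C6-H2 distance of 1.12 Å at the product end of the path. The carbon-carbon bond that must break has a C6-C1 distance of 1.50 Å at the reactant end of the path and a C6-C1 distance of 1.68 Å at the transition state.

To ask how far each bond has come, we need a scale, and the charges are IAO charges and the bond orders are of Wiberg's kind, in the IAO basis. We write down C6-H2 with a bond order of 0.62 at the transition state, C2-H2 with a bond order of 0.20 and C6-C1 with a bond order of 0.66. Beside them we write C1-C2 with a bond order of 2.05. In terms of progress, C6-H2 has covered 69% of the way to its product bond order, and C2-H2 has covered 79% of the way to its product bond order. For the bond between the two fragments, C6-C1 has covered 36% of the way to its product bond order. On average the three forming and breaking bonds stand at 61% of their change in bond order.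

That brings us to the shape of the whole event. The blind forecast that the transition state would be late holds: the transition state is late. As for the sequence, along the path C6-C1 lags behind C2-H2. The path has a single stage, and along the path C2-H2 and C6-H2 change together.

Now the energies. Unless something else is named, an energy here is an electronic energy at B3LYP-D3(BJ)/def2-SVP in the gas phase, and a barrier is counted from the minimum at the reactant end of the path. For the step as a whole, the calculation gives a 39.8 kcal/mol reaction energy in electronic energy between the minima at the two ends of the path at B3LYP-D3(BJ)/def2-SVP in the gas phase. The climb itself comes out as a barrier of 93.7 kcal/mol in electronic energy above the minimum at the reactant end of the path at B3LYP-D3(BJ)/def2-SVP in the gas phase. The blind forecast of 68.0 kcal/mol for the barrier in electronic energy above the minimum at the reactant end of the path at B3LYP-D3(BJ)/def2-SVP in the gas phase was 25.7 kcal/mol too low.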